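Which bonds have to be made and broken in `c1ccc(C[N:6]=[N+:4]=[N-:8])cc1.C[C:2]#[C:7]Br>>C[c:2]1[n:6](Cc2ccccc2)[n:4][n:8][c:7]1Br`, and what sits at the reacting atoms?

As drawn, from left to right, this step is a 1,3-dipolar cycloaddition of an azide to an alkyne.

Two bonds have to be made, N6-C2 and N8-C7, each joining an end of the azide to an end of the alkyne. Nothing has to be cut through completely: what is given up is multiple bonding. C2-C7 is a triple bond on the reactant side and a ring bond on the product side, while N6-N4 and N4-N8 are drawn as double bonds in the azide and stand as ring bonds in the product.

The reactant side holds two molecules. The first, `[N-:8]=[N+:4]=[N:6]Cc1ccccc1`, is benzyl azide, with a chain of three nitrogens, N6, N4 and N8, a formal positive charge on N4 and a formal negative charge on N8. The second, `C[C:2]#[C:7]Br`, is the alkyne. The product side holds one molecule, `C[c:2]1[c:7](Br)[n:8][n:4][n:6]1Cc1ccccc1`, a triazole with a ring of five atoms and no formal charges. Of the reacting atoms, N6 carries the benzyl group, C2 the methyl group and C7 the bromine atom, and N8 is the bare end of the nitrogen chain.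

The two reaction energies told here are taken between the separate, relaxed molecules of the two sides, as the product side's energy less the reactant side's; energies, geometries and harmonic frequencies alike come from B3LYP-D3(BJ)/def2-SVP, gas phase; the class is one in which two molecules become one. The correction of this step is +4.3 kcal/mol: its reaction energy is -79.0 kcal/mol in electronic energy and -74.7 kcal/mol with zero-point energy. Joining two molecules into one turns part of their free motion into vibrations; each vibration holds zero-point energy even at absolute zero, and the product side carries more of that energy. Taking every class together, over 22,029 computed steps in which two molecules become one, none larger than 28 non-hydrogen atoms, the corrections centre on a median of +4.5 kcal/mol, with four in five between +3.4 kcal/mol and +5.6 kcal/mol; for a similar step of a class not counted here: add 4.5 kcal/mol to its electronic reaction energy; margin 1.1 kcal/mol. That margin comes from the classes counted, most of them cycloadditions, and holds less often outside them. Narrowed to this class (427 counted steps) the median correction is +4.9 kcal/mol and four in five fall between +4.3 kcal/mol and +5.3 kcal/mol; the step told here stands at the lower end of that range. The finer rule puts the reaction energy with zero-point energy of a further step of the class at its electronic reaction energy plus 4.9 kcal/mol, margin 0.6 kcal/mol (how far that range reaches from its median); such a margin covers the correction alone and says nothing of how accurate either reaction energy is. Here the rule by the count of molecules yields -74.5 kcal/mol and the calculation -74.7 kcal/mol: a gap of 0.2 kcal/mol, inside that rule's margin of 1.1 kcal/mol. With the class's median instead, -79.0 kcal/mol plus 4.9 kcal/mol makes -74.1 kcal/mol, 0.6 kcal/mol away from the computed -74.7 kcal/mol, inside the class's margin of 0.6 kcal/mol; of the two the rule by the count of molecules lands nearer.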